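In `CC(=O)[N:9]1[CH2:3][CH:4]=[C:5]1C(C)(C)C>>CC(=O)/[N:9]=[C:5](\C(C)(C)C)[CH:4]=[CH2:3]`, what length does N9-C3 reach at the saddle point, and how high in energy does that point lie? As drawn, from left to right, this step is a ring opening of N-acyl-2-azetines to N-acyl-1-azadienes. The reactant holds a four-membered ring of N9, C3, C4 and C5, with a double bond between C4 and C5. An acetyl group sits on N9, a tert-butyl group sits on C5, and C3 is a methylene carbon. In the product the ring is gone: a chain runs from the methylene end through C4 and C5 to N9, and both substituents stay on the atoms that bore them. One bond breaks, N9-C3. Reading the two drawings side by side, N9-C5 rises to a double bond, C5-C4 drops to a single bond and C4-C3 rises to a double bond. What remains open is how these changes are coupled. Does the ring bond stretch on its own while the double bond stays as drawn, or do the neighbouring bonds shift in the same motion?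

The optimised structures have N9-C3 at 1.48 Å at the reactant end of the path and N9-C3 at 2.06 Å at the transition state. The bond orders are of Wiberg's kind, in the IAO basis and the charges are IAO charges, at B3LYP-D3(BJ)/def2-SVP. The saddle point carries N9-C3 with a bond order of 0.54 at the transition state, and N9-C3 has made 48% of its change in bond order. The neighbouring bonds appear as N9-C5 with a bond order of 1.36, C4-C3 with a bond order of 1.35 and C5-C4 with a bond order of 1.47. Where on the path does this structure lie, and do the bonds change in one stage or in two? The transition state is central, and along the path the bonds change in one stage.

Which end of the breaking bond gathers electrons? The calculation has N9 with a charge of -0.17 e at the reactant end of the path beside N9 with a charge of -0.27 e at the transition state. The other end of the bond shows C3 with a charge of -0.13 e at the reactant end of the path beside C3 with a charge of -0.11 e at the transition state.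

What does the step cost in energy, and where does it end? Unless something else is named, an energy here is an electronic energy at ωB97M-V/def2-TZVP on geometries from B3LYP-D3(BJ)/def2-SVP in the gas phase and a barrier is counted from the minimum at the reactant end of the path. The computed profile has a barrier of 40.2 kcal/mol in electronic energy above the minimum at the reactant end of the path at ωB97M-V/def2-TZVP//B3LYP-D3(BJ)/def2-SVP in the gas phase. The far end of the step comes with a reaction energy of -2.9 kcal/mol in electronic energy between the minima at the two ends of the path at ωB97M-V/def2-TZVP//B3LYP-D3(BJ)/def2-SVP in the gas phase.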